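`C[n:1]1[n:4][n:8][c:6](-c2ccccc2-c2ccccc2)[n:5]1`

Notes to self on this one. A methyl group sits on N1 and a biphenylyl group sits on C6 in the reaction as drawn: `C[n:1]1[n:4][n:8][c:6](-c2ccccc2-c2ccccc2)[n:5]1>>C[N-:1][N+:5]#[C:6]c1ccccc1-c1ccccc1.[N:4]#[N:8]`. The step drawn here, read from left to right, is a loss of dinitrogen from a 2,5-disubstituted tetrazole to a nitrile imine.

The reactant's ring has five members, four nitrogens and one carbon. Going round it: N1 is bonded to N4 and N5, N4 to N8, N8 to C6, and C6 back to N5. So the methyl-bearing N1 lies between two ring nitrogens, and the aryl-bearing C6 lies between two ring nitrogens as well, N8 and N5. The aryl group is a phenyl ring whose position ortho to C6 carries a second phenyl ring; neither phenyl ring has any other substituent. N4, N8 and N5 carry no substituent. N1 and C6 share no bond: N5 is the atom that links them.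

Two bonds break: C6-N8 breaks and N1-N4 breaks. Each of N4 and N8 holds one of these two bonds to the rest of the ring, so cutting both frees that pair. N4 and N8 leave as dinitrogen, `N#N`, joined by a triple bond. The other product is the open chain `C[N-:1][N+:5]#[C:6]c1ccccc1-c1ccccc1`. N1 keeps its methyl group, stays attached to N5 and now bears a formal negative charge. N5 bears a formal positive charge. C6-N5 is drawn as a triple bond, and C6 has the aryl group as its other neighbour.

On geometries from B3LYP-D3(BJ)/def2-SVP throughout: electronic energies in the gas phase, with barriers from the reactant at its lowest located minimum. 41.6 kcal/mol at B3LYP-D3(BJ)/def2-SVP, 49.9 kcal/mol at ωB97M-V/def2-TZVP: this step's barrier moves by +8.3 kcal/mol between the two. That move has a median of +7.9 kcal/mol in its class (125 steps computed alike) and runs from +6.8 kcal/mol to +9.0 kcal/mol in eight of ten: this step lies inside that span. For a next step of this class computed alike: add the class's median to the barrier at B3LYP-D3(BJ)/def2-SVP and allow for 1.1 kcal/mol: so near the sum came to the barrier at ωB97M-V/def2-TZVP in eight of ten or more of these steps. For this step too the sum came within the allowance: 49.5 kcal/mol, 0.4 kcal/mol from its barrier at ωB97M-V/def2-TZVP.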